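Notes to self: one saddle point, several levels. What sits where in `[CH:2]#[N+:3][CH2-:9].C=CC[CH:1]=[CH2:7]>>C=CC[C@H:1]1[CH:2]=[N:3][CH2:9][CH2:7]1`: C2 carries one hydrogen and is joined by a triple bond to N3, which bears the formal plus charge. N3 also holds C9, a methylene end with the formal minus charge. On the other partner, C7 is a terminal methylene end, while C1 carries one hydrogen and a three-carbon chain ending in a second double bond. That second double bond is drawn unchanged in the product.

C2-C1 forms and C9-C7 forms, closing a five-membered ring of C1, C2, N3, C9 and C7. C1-C7 drops to a single bond, and the carbon-nitrogen triple bond on the left is drawn double on the right.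

As drawn, from left to right, this step is a 1,3-dipolar cycloaddition of a nitrile ylide to an alkene.

The saddle point and the minima on both sides were optimised at B3LYP-D3(BJ)/def2-SVP, and every other level here is a single point on those geometries. Open questions: how high is the barrier, how large is the reaction energy, and how far do these numbers differ from level to level?

The level is B3LYP-D3(BJ)/def2-SVP in the gas phase, the energies are given in electronic energy and a barrier is counted from the separated molecules, unless something else is named. The climb to the saddle point comes out as a 5.5 kcal/mol barrier at B3LYP-D3(BJ)/def2-SVP in the gas phase, in electronic energy, above the separated molecules. For the step from end to end, the calculation has a reaction energy of -70.7 kcal/mol at B3LYP-D3(BJ)/def2-SVP in the gas phase, in electronic energy, between the separate, relaxed molecules of the two sides.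

Now keep the geometries and swap only the basis set. This single point returns a 4.3 kcal/mol barrier at B3LYP-D3(BJ)/6-31G(d)//B3LYP-D3(BJ)/def2-SVP in the gas phase, in electronic energy, above the separated molecules. Its value for the whole step is a reaction energy of -74.6 kcal/mol at B3LYP-D3(BJ)/6-31G(d)//B3LYP-D3(BJ)/def2-SVP in the gas phase, in electronic energy, between the separate, relaxed molecules of the two sides. Written as a shift, in electronic energy in the gas phase, the change from B3LYP-D3(BJ)/def2-SVP to B3LYP-D3(BJ)/6-31G(d)//B3LYP-D3(BJ)/def2-SVP lowers the barrier, counted from the separated molecules, by 1.2 kcal/mol.

Next, a different functional, with the basis set of the geometry's own level. That single point comes to a 4.4 kcal/mol barrier at PBE0-D3(BJ)/def2-SVP//B3LYP-D3(BJ)/def2-SVP in the gas phase, in electronic energy, above the separated molecules. Across the step it gives a reaction energy of -81.0 kcal/mol at PBE0-D3(BJ)/def2-SVP//B3LYP-D3(BJ)/def2-SVP in the gas phase, in electronic energy, between the separate, relaxed molecules of the two sides. As a shift, in electronic energy in the gas phase, the change from B3LYP-D3(BJ)/def2-SVP to PBE0-D3(BJ)/def2-SVP//B3LYP-D3(BJ)/def2-SVP lowers the barrier, counted from the separated molecules, by 1.1 kcal/mol.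

Keep that functional and change the basis set. The saddle point now stands at a 5.5 kcal/mol barrier at PBE0-D3(BJ)/def2-TZVP//B3LYP-D3(BJ)/def2-SVP in the gas phase, in electronic energy, above the separated molecules. The two ends of the step are separated by a reaction energy of -77.9 kcal/mol at PBE0-D3(BJ)/def2-TZVP//B3LYP-D3(BJ)/def2-SVP in the gas phase, in electronic energy, between the separate, relaxed molecules of the two sides. For the shift, in electronic energy in the gas phase, the change from B3LYP-D3(BJ)/def2-SVP to PBE0-D3(BJ)/def2-TZVP//B3LYP-D3(BJ)/def2-SVP moves the barrier, counted from the separated molecules, by 0.0 kcal/mol: the two values count as about the same.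

The final single point changes functional and basis set at once. It returns an 8.3 kcal/mol barrier at M06-2X/def2-TZVP//B3LYP-D3(BJ)/def2-SVP in the gas phase, in electronic energy, above the separated molecules. For the whole step it has a reaction energy of -73.2 kcal/mol at M06-2X/def2-TZVP//B3LYP-D3(BJ)/def2-SVP in the gas phase, in electronic energy, between the separate, relaxed molecules of the two sides. The shift for this one: in electronic energy in the gas phase, the change from B3LYP-D3(BJ)/def2-SVP to M06-2X/def2-TZVP//B3LYP-D3(BJ)/def2-SVP raises the barrier, counted from the separated molecules, by 2.8 kcal/mol.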